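`N#CC[C:9]1=[C:5](Cl)[CH2:4][O:1][C:8](=O)[CH2:3]1>>N#CC[C:9]([C:5](Cl)=[CH2:4])=[CH2:3].O=[C:8]=[O:1]`

`CO[C:9]1=[C:5](Cl)[CH2:4][O:1][C:8](=O)[CH2:3]1>>CO[C:9]([C:5](Cl)=[CH2:4])=[CH2:3].O=[C:8]=[O:1]`

One class holds both reactions shown: taken from left to right as drawn, either one is a retro-hetero-Diels-Alder loss of carbon dioxide from a 3,6-dihydro-2-pyranone to a diene.

Swap one group and one starting material becomes the other: the cyanomethyl member has a cyanomethyl group on C9, and the methoxy member has a methoxy group there. The left-hand side of each reaction is a single molecule, a six-membered ring with the ester built into it. The right-hand side is two molecules: an open-chain diene and carbon dioxide. For both members, C3-C8 breaks and C4-O1 breaks, so the ring is gone, and C8 and O1 end up in the carbon dioxide. O1-C8 rises to a double bond. C3-C9 and C5-C4 each rise to a double bond, and these two make up the diene, where C9-C5 drops to a single bond. The changed group stands on C9 on both sides, directly on an atom whose bonds change. On the left-hand side, C9 is a ring carbon; on the right-hand side, it is an inner carbon of the diene, bonded to C3 and C5. The cyanomethyl group is attached to C9 through its methylene carbon, which carries the cyano group, and the methoxy group through its oxygen.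

Both reaction energies are defined alike: the difference between the separate, relaxed molecules of the two sides, with the left-hand side subtracted; two reaction energies within 1.0 kcal/mol of each other are too close to call; otherwise the more negative one is named as the lower; what is compared throughout is the electronic reaction energy in the gas phase; the structures of reactants and products were optimised once, at B3LYP-D3(BJ)/def2-SVP, and both levels use them.

At B3LYP-D3(BJ)/def2-SVP, 2.7 kcal/mol is computed as the reaction energy of the cyanomethyl member, -1.4 kcal/mol as that of the methoxy member: a difference of 4.1 kcal/mol, and the methoxy member lies lower.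

At B3LYP-D3(BJ)/def2-TZVP the reaction energy of the cyanomethyl member is -3.8 kcal/mol and that of the methoxy member -7.8 kcal/mol: the methoxy member is lower in reaction energy by 4.0 kcal/mol.

Subtracting the cyanomethyl member's reaction energy from the methoxy member's gives the energy of a formal exchange: the methoxy member's reaction forwards, the cyanomethyl member's backwards.

Putting B3LYP-D3(BJ)/def2-TZVP in place of B3LYP-D3(BJ)/def2-SVP shifts the cyanomethyl member's reaction energy by -6.5 kcal/mol and the methoxy member's by -6.4 kcal/mol; the difference reads -4.1 kcal/mol at B3LYP-D3(BJ)/def2-SVP and -4.0 kcal/mol at B3LYP-D3(BJ)/def2-TZVP and so changes by 0.1 kcal/mol.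

The count for this class covers 387 pairs built from 306 reactions: by size, reaction energies shift by 6.6 kcal/mol in the median and differences change by 0.3 kcal/mol; eight in ten differences change by no more than 0.8 kcal/mol; ranking is possible at B3LYP-D3(BJ)/def2-SVP for 285 pairs: at B3LYP-D3(BJ)/def2-TZVP the ranking comes out the same in 259, opposite in none, too close to call in 26; this pair was itself counted.

In the case of one more pair from this class, no correction is applied: the difference at B3LYP-D3(BJ)/def2-SVP is taken over at B3LYP-D3(BJ)/def2-TZVP, and eight times out of ten that misses by 0.8 kcal/mol or less; in 259 of the 285 ranked pairs the lower member stays the same; the 0.3 kcal/mol of a difference compares with 6.6 kcal/mol for a reaction energy on its own: at least double; the counts compare one setting with the other and give no verdict on either level.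

Held against that rule, this pair's difference changes by 0.1 kcal/mol, within the rule's 0.8 kcal/mol; and the methoxy member keeps the lower reaction energy from B3LYP-D3(BJ)/def2-SVP to B3LYP-D3(BJ)/def2-TZVP.

How often such an estimate holds was counted on some computed cases of the class; for further cases it may hold less often.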